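Which bonds have to be made and broken in `COC(=O)[C@:2]12C[C@H](F)[C@H:9]([CH:7]=[CH:8]1)[O:6][C:3]2=O>>COC(=O)[C:2]1=[CH:8][CH:7]=[CH:9][C@@H](F)C1.O=[C:3]=[O:6]`?

As drawn, from left to right, this step is a retro-Diels-Alder loss of carbon dioxide from the bicyclic adduct of a 2-pyrone and an alkene.

Two bonds break: C2-C3 and C9-O6. No pair of atoms that stands apart in the reactant ends up bonded. Of the bonds that remain, C2-C8 rises to a double bond, C7-C9 rises to a double bond, O6-C3 rises to a double bond, and C8-C7 drops to a single bond.

What is the reactant `COC(=O)[C@:2]12[CH:8]=[CH:7][C@H:9]([O:6][C:3]1=O)[C@@H](F)C2`? It is a bicycle with C2 and C9 as bridgeheads, linked by three bridges of two atoms each: C8 and C7, joined by a double bond; C3 and O6, with a carbonyl oxygen on C3; and a methylene carbon on C2 joined to a fluorine-bearing carbon on C9.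

What are the products? The ring of `COC(=O)[C:2]1=[CH:8][CH:7]=[CH:9][C@@H](F)C1` has six carbons: C2, C8, C7, C9, the fluorine-bearing carbon and the methylene carbon. Carbon dioxide, `O=[C:3]=[O:6]`, holds C3, O6 and the carbonyl oxygen.

What else sits at the reacting atoms? C2 carries the methyl ester group, and C7, C8 and C9 carry one hydrogen each.

All barriers rest on electronic energies from B3LYP-D3(BJ)/def2-SVP; no structure was relaxed in a solvent model: each such model acts on the gas-phase geometries as they are; the zero of every barrier is the reactant at its lowest located minimum. From the gas phase to a conductor-like polarizable continuum model of toluene this step's barrier goes from 29.5 kcal/mol to 29.1 kcal/mol, a shift of -0.4 kcal/mol with the change of medium. Taking the 400 counted steps of the class together, the median of the shifts is -0.9 kcal/mol, and -1.2 kcal/mol to -0.3 kcal/mol is the span of eight in ten; this step, itself counted, lies within that span. Where a further step of this class comes in, take 0.9 kcal/mol off the value in the gas phase, and the result estimates that step's barrier in the conductor-like model of toluene, plus or minus 0.6 kcal/mol (so far does the span reach from its median); what the margin covers is the shift's spread among the counted steps, not a model's error; more than half of the median shift is margin here (0.6 kcal/mol of 0.9 kcal/mol): the direction carries to a further step, the size much less so. With this step's own numbers the rule reads 29.5 kcal/mol less 0.9 kcal/mol, or 28.6 kcal/mol; the calculation in the conductor-like model of toluene gives 29.1 kcal/mol; the gap, 0.5 kcal/mol, lies inside the margin; the barrier in the gas phase, left as it is, lies 0.4 kcal/mol from the value computed in the conductor-like model of toluene: nearer than the rule's estimate.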